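Here is the problem as it is set. Take the rearrangement `[H]/N=[C:9]([C:5](C)=N)/[CH:7]=[CH:8]/C>>[H]/N=[C:5](/C)[CH:8](C)[CH:7]=[C:9]=N`, in which a single molecule gives a single molecule. How high is the barrier, and where does the transition state lie between the two sides? The convention for the answer is this: barriers are counted from the reactant as the data set optimised it on its own; unless something else is named they are given in electronic energy, in the gas phase, at B3LYP-D3/TZVP. The saddle point and the energies, at B3LYP-D3/TZVP, come from the RGD1 data set, which assigned the saddle point to this reaction with a trained classifier and reports no path followed from it at a DFT level; ours, on the data set's geometries, are the bond orders and charges, at B3LYP-D3(BJ)/def2-SVP.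

Now the solution, and you begin with the drawings. What is attached to what in the reactant? C9 is an imine carbon. It carries C5, the carbon of a second imine that bears a methyl group, and it carries C7, which is doubly bonded to C8. C8 bears a methyl group too. Look at the product next. C5 is bonded to C8, and C9 has kept only C7 and its nitrogen, with a double bond drawn to each. So you can write the list yourself: C5-C8 forms and C9-C5 breaks. C9-C7 rises to a double bond. C7-C8 drops to a single bond. Count the reacting atoms: C5, C9, C7 and C8, a ring of four atoms at the transition state.

What would you say about the barrier with nothing but these drawings? The forecaster reasoned that the migrating carbon is a flat imine carbon that cannot turn itself over. It thought that C5 would therefore have to touch both ends of the three-carbon unit at once in a tight four-centre arrangement. The forecaster judged such a shift of a carbon group to be electronically unfavourable, and it thought that only the pi system of the migrating imine could give some relief. It expected the product to be the less stable side, which should add to the barrier. The methyl group on C8 was thought to add something as well.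

And the two distances? The forecaster argued that C5 would stay closer to the carbon it leaves than to the carbon it joins, since the pi lobe on C5 should favour that in a four-centre geometry.

Now to what the calculation gives. For the climb it gives a barrier in electronic energy at B3LYP-D3/TZVP in the gas phase (above the reactant as the data set optimised it on its own) that comes to 79.1 kcal/mol. On the barrier height: the blind forecast of 45.0 kcal/mol for the barrier in electronic energy at B3LYP-D3/TZVP in the gas phase (above the reactant as the data set optimised it on its own) was 34.1 kcal/mol too low. Between the two sides the calculation gives a reaction energy in electronic energy at B3LYP-D3/TZVP in the gas phase (between the molecules of the two sides, each as the data set optimised it on its own) that comes to 7.5 kcal/mol. The way back has a reverse barrier in electronic energy at B3LYP-D3/TZVP in the gas phase (above the product as the data set optimised it on its own) that comes to 71.6 kcal/mol.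

How long are the two changing bonds at the saddle point? The calculated geometry has C5-C8 at 2.18 Å and C9-C5 at 2.02 Å at the transition state. On the forming bond: the forecast of 2.22 Å for C5-C8 was 0.04 Å too long, which counts as a hit. On the breaking bond: the forecast of 2.08 Å for C9-C5 was 0.06 Å too long, which counts as a hit.

How far has each bond changed there? You need a definition before you can ask that: by bond order is meant the Wiberg bond order in the IAO basis, by charge the IAO charge, at B3LYP-D3(BJ)/def2-SVP on the data set's geometries. The calculation gives a C5-C8 bond order of 0.40 at the transition state and a C9-C5 bond order of 0.43. On each bond's share of its change: C5-C8 has made 41% of its change in bond order, and C9-C5 has made 56% of its change in bond order. On the average of the pair: the two forming and breaking bonds have made 49% of their change in bond order on average. The other two ring bonds show a C9-C7 bond order of 1.51 and a C7-C8 bond order of 1.29. That leaves the second part of the question, the position of the transition state: the saddle point is central.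

The answer: a barrier of 79.1 kcal/mol in electronic energy at B3LYP-D3/TZVP in the gas phase (above the reactant as the data set optimised it on its own); a central transition state.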